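Student: How high is the barrier for this rearrangement through the boat, and what does its transition state look like?

Tutor: Let me begin with what a forecaster thought who saw only the drawings. The forecaster pictured one cyclic array of partial bonds among the six reacting atoms, with nothing stopping on the way. The molecule is `CCOC(=O)[C@@:6](C)([CH2:2][CH:4]=[CH2:3])[CH:8]=[CH2:5]`, and it goes over into `CCOC(=O)/[C:6](C)=[CH:8]\[CH2:5][CH2:3][CH:4]=[CH2:2]`. Read the labels with me. C6 is the quaternary carbon: it bears the ester group, a methyl group, the allyl arm that begins at C2 and the vinyl arm that begins at C8. C2-C6 breaks. C3-C5 forms between the two terminal alkene carbons. The path asked about has the ring of six reacting atoms as a boat, with the ester carbonyl group s-cis to the developing double bond beside it.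

From there the forecaster reasoned that C6 would take on allylic radical character as its bond to C2 gives way. It reasoned that the ester group and the methyl group on C6 would stabilise that character. The forecaster argued that such groups should push the geometry toward a dissociative one, so that both partial bonds would be long. The breaking bond was expected to be well stretched, and the forming bond was expected to be slightly longer still. For the barrier, the forecaster thought that the substituents should ease the chair path relative to the unsubstituted parent, and that the boat would pay a penalty on top of it. The forecaster judged both bonds to stand about midway between their two ends, and it concluded that the transition state should be called central.

Now to the calculation, starting with the geometry. The breaking bond starts as an ordinary single bond, with C2-C6 at 1.56 Å at the reactant end of the path. The optimised saddle point has C2-C6 at 2.32 Å at the transition state. For this breaking bond, the forecast of 2.25 Å for C2-C6 was 0.07 Å too short, which counts as a hit. The other partial bond of the ring appears there with C3-C5 at 2.36 Å. The forecast of 2.32 Å for C3-C5 was 0.04 Å too short, which counts as a hit. The vibration that carries the molecule over the saddle point shows a single imaginary frequency of 401i cm-1.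

Lengths alone do not tell how far a bond has come, and for that we need bond orders. A word on definitions: charges are IAO charges and bond orders are Wiberg bond orders in the IAO basis, at B3LYP-D3(BJ)/def2-SVP. On that scale the saddle point carries a C2-C6 bond order of 0.34 at the transition state and a C3-C5 bond order of 0.30. Expressed as progress, C2-C6 has made 64% of its change in bond order, and C3-C5 has made 31% of its change in bond order. The four bonds around the rest of the ring lie between single and double, for instance a C4-C2 bond order of 1.46 and a C3-C4 bond order of 1.53. Averaged over the pair, the two forming and breaking bonds have made 48% of their change in bond order on average. On the position along the path, the blind forecast that the transition state would be central holds: the transition state is central.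

That leaves your question about the height. The convention comes before any energy: the level is M06-2X/def2-TZVP//B3LYP-D3(BJ)/def2-SVP in the gas phase and the energies are given in electronic energy, unless something else is named; a barrier is counted from the reactant at its lowest located minimum. The product side comes out with a -2.7 kcal/mol reaction energy in electronic energy between the separate, relaxed molecules of the two sides at M06-2X/def2-TZVP//B3LYP-D3(BJ)/def2-SVP in the gas phase. The climb depends on the functional that evaluates it, with a 33.7 kcal/mol barrier in electronic energy above the reactant at its lowest located minimum at B3LYP-D3(BJ)/def2-SVP in the gas phase on one side. Another functional on the same geometries yields a 43.4 kcal/mol barrier in electronic energy above the reactant at its lowest located minimum at ωB97X-D/def2-SVP//B3LYP-D3(BJ)/def2-SVP in the gas phase. Under the convention named above, the molecule faces a 41.3 kcal/mol barrier in electronic energy above the reactant at its lowest located minimum at M06-2X/def2-TZVP//B3LYP-D3(BJ)/def2-SVP in the gas phase. As to that number, the blind forecast of 37.0 kcal/mol for the barrier in electronic energy above the reactant at its lowest located minimum at M06-2X/def2-TZVP//B3LYP-D3(BJ)/def2-SVP in the gas phase was 4.3 kcal/mol too low.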